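Let us read off the board what sits on the reacting atoms: `C=C/[CH:2]=[N+:3](/C)[O-:1].CC[C:6]#[CH:8]>>C=C[C@H:2]1[N:3](C)[O:1][C:6](CC)=[CH:8]1`. C2 carries the vinyl group and one hydrogen and is double-bonded to N3. N3 carries the methyl group and O1, with the formal plus on N3 and the formal minus on O1. On the other partner, C8 is the terminal carbon with its hydrogen, and C6 carries the ethyl group. Two bonds form, C2-C8 and O1-C6, and C2-N3 drops to a single bond. C6 and C8 remain joined by a double bond in the ring of the product, a ring of five atoms.

The step drawn here, read from left to right, is a 1,3-dipolar cycloaddition of a nitrone to an alkyne.

What should the climb cost? The forecaster reasoned that the alkyne would be a poor partner with no conjugating acceptor on it. It reasoned that rehybridizing C2 would sacrifice part of the conjugation with the vinyl group. The forecaster expected the linear alkyne to pay for bending as well. And what should come back at the end? The forecaster reasoned that two new single bonds would repay the two pi bonds lost and that the dipolar charge separation would be quenched. It thought the weak nitrogen-oxygen bond and the lost vinyl conjugation would take some of that back. The forecaster expected the in-ring alkene to be a gain over the alkyne that disappears.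

Now we go to the calculation. Unless something else is named, barriers are counted from the separated molecules and given in electronic energy, in the gas phase, at ωB97M-V/def2-TZVP//B3LYP-D3(BJ)/def2-SVP. The saddle point comes out with a 14.5 kcal/mol barrier above the separated molecules, in electronic energy at ωB97M-V/def2-TZVP//B3LYP-D3(BJ)/def2-SVP in the gas phase. The blind forecast of 17.0 kcal/mol for the barrier in electronic energy above the separated molecules at ωB97M-V/def2-TZVP//B3LYP-D3(BJ)/def2-SVP in the gas phase was 2.5 kcal/mol too high.

Let us keep the structures and change the level. One set of structures, the saddle point and the minima on both sides as optimised at B3LYP-D3(BJ)/def2-SVP, gives a barrier in electronic energy above the separated molecules in the gas phase of 11.0 kcal/mol at B3LYP-D3(BJ)/def2-SVP, 16.3 kcal/mol at M06-2X/def2-TZVP, 9.5 kcal/mol at PBE0-D3(BJ)/def2-SVP, 17.7 kcal/mol at ωB97X-D/def2-TZVP and 14.5 kcal/mol at ωB97M-V/def2-TZVP. We can set each of the others against the level that made the geometries. In electronic energy in the gas phase, the change from B3LYP-D3(BJ)/def2-SVP to M06-2X/def2-TZVP//B3LYP-D3(BJ)/def2-SVP raises the barrier, counted from the separated molecules, by 5.3 kcal/mol. Next on the board, in electronic energy in the gas phase, the change from B3LYP-D3(BJ)/def2-SVP to PBE0-D3(BJ)/def2-SVP//B3LYP-D3(BJ)/def2-SVP lowers the barrier, counted from the separated molecules, by 1.5 kcal/mol. For the last of these pairs, in electronic energy in the gas phase, the change from B3LYP-D3(BJ)/def2-SVP to ωB97X-D/def2-TZVP//B3LYP-D3(BJ)/def2-SVP raises the barrier, counted from the separated molecules, by 6.7 kcal/mol.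

Continuum media come last, two models for each of two solvents. Going from the gas phase to a conductor-like polarizable continuum model of toluene at B3LYP-D3(BJ)/def2-SVP, in electronic energy, raises the barrier, counted from the separated molecules, by 2.3 kcal/mol, and going from the gas phase to the SMD (solvation model based on density) continuum model of toluene at B3LYP-D3(BJ)/def2-SVP, in electronic energy, raises the barrier, counted from the separated molecules, by 2.4 kcal/mol. With the other solvent, going from the gas phase to a conductor-like polarizable continuum model of acetonitrile at B3LYP-D3(BJ)/def2-SVP, in electronic energy, raises the barrier, counted from the separated molecules, by 4.2 kcal/mol, and going from the gas phase to the SMD (solvation model based on density) continuum model of acetonitrile at B3LYP-D3(BJ)/def2-SVP, in electronic energy, raises the barrier, counted from the separated molecules, by 3.8 kcal/mol.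

Where does the step lead? We arrive at a reaction energy of -46.8 kcal/mol between the separate, relaxed molecules of the two sides, in electronic energy at ωB97M-V/def2-TZVP//B3LYP-D3(BJ)/def2-SVP in the gas phase. The blind forecast of -38.0 kcal/mol for the reaction energy in electronic energy between the separate, relaxed molecules of the two sides at ωB97M-V/def2-TZVP//B3LYP-D3(BJ)/def2-SVP in the gas phase was 8.8 kcal/mol too high. We also write down a reaction energy of -41.2 kcal/mol between the minima at the two ends of the path, in electronic energy at ωB97M-V/def2-TZVP//B3LYP-D3(BJ)/def2-SVP in the gas phase. The board finally carries a reaction energy of -35.7 kcal/mol between the minima at the two ends of the path, in electronic energy at B3LYP-D3(BJ)/def2-SVP in the gas phase.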